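In the reaction `ClC=[C:8]=[O:9].C[C:4](Cl)=[C:5]=O>>C[C@@:4]1(Cl)/[C:8](=C\Cl)[O:9][C:5]1=O`, C4-C8 and C5-O9 form, and C4-C5 and C8-O9 each drops to a single bond. No bond breaks outright: each change at these four atoms is either a new bond or a double bond reduced to a single one. The two new bonds differ in kind: C4-C8 joins carbon to carbon, and C5-O9 joins carbon to oxygen.

Both reactants are ketenes, each with two cumulated double bonds around a central carbon, but they do not contribute the same double bond. In `C[C:4](Cl)=[C:5]=O` the reacting double bond is the carbon-carbon one: C4 is the terminal carbon, carrying the methyl group and a chlorine, and C5 is the central carbon. In `[O:9]=[C:8]=CCl` the reacting double bond is the carbon-oxygen one: C8 is the central carbon and O9 is the oxygen.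

Each reactant keeps its other double bond. The oxygen on C5 ends as the carbonyl oxygen of the ester group in the product. The terminal carbon on C8, which bears a hydrogen and a chlorine, stays doubly bonded to C8 and lies outside the ring.

Reading around the product, C4 is joined to C8, C8 to O9, O9 to C5, and C5 to C4, so a four-membered ring closes, and the product is a lactone. O9 is the ring oxygen, bonded to the carbonyl carbon C5 on one side and to the alkene carbon C8 on the other. C4 ends with four different substituents, namely the methyl group, a chlorine, C5 and C8, and it is a stereocentre as drawn. Every atom of both reactants is present in the product, so the step loses nothing.

No structure was relaxed in a solvent: each number there rests on single points at the gas-phase geometries and is set against the gas phase; energies are electronic, at B3LYP-D3(BJ)/def2-SVP, the barrier counted from the complex of the two partners; 0.5 kcal/mol or less counts as about the same. The calculation finds a barrier of 19.1 kcal/mol in the gas phase. With the conductor-like model, acetonitrile lowers the barrier by 2.3 kcal/mol; toluene lowers it by 1.3 kcal/mol. With SMD, acetonitrile lowers the barrier by 2.3 kcal/mol; toluene lowers it by 1.1 kcal/mol. For each solvent the two continuum models, the conductor-like one and SMD, give barriers within 0.5 kcal/mol of each other. Charges are IAO charges. The labelled atoms are C4 and C5 of `C[C:4](Cl)=[C:5]=O` and C8 and O9 of `[O:9]=[C:8]=CCl`, and at them C4-C8 and C5-O9 form and C4-C5 and C8-O9 each drops to a single bond. Signs aside, the labelled atoms bear 0.12 e more charge at the transition state than at the reactant end of the path. Take 100 steps computed alike whose labelled atoms bear over 0.10 e more charge, signs aside, at the transition state: acetonitrile in the conductor-like model lowers the barrier in 64 of them, leaves it about the same in 20 and raises it in 16; this step is among the 64 with the lower barrier; in SMD acetonitrile lowers this step's barrier.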